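Which groups sit on the reacting atoms of `O=[C:8]=[CH:6]Br.C1[CH:3]=[CH:2]1>>O=[C:8]1[C@H:6](Br)[C@H:2]2C[C@@H:3]12`?

As drawn, from left to right, this step is a [2+2] cycloaddition of a ketene with an alkene to a cyclobutanone.

In bromoketene, C6 carries a bromine atom and a hydrogen, and C8 is double-bonded to C6 and to the oxygen. The partner is cyclopropene: C2 and C3 are joined by the double bond, each carries one hydrogen, and a methylene group bridges them to close a three-membered ring.

What stands on the right? The product is a bicyclic ketone: a four-membered ring of C8, C6, C2 and C3 shares the C3-C2 bond with the three-membered ring. C8 is now the ketone carbon, and the bromine-bearing C6 stands next to it.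

Which bonds are new, and which change? Two bonds form: C6-C2 and C8-C3. C6-C8 drops to a single bond, and C3-C2 drops to a single bond.

Both levels are run on one set of geometries, from B3LYP-D3(BJ)/def2-SVP; a reaction energy is the difference between the separate, relaxed molecules of the two sides; all energies are electronic energies in the gas phase.

From B3LYP/def2-SVP to B3LYP-D3(BJ)/def2-SVP this step's reaction energy goes from -53.5 kcal/mol to -58.7 kcal/mol: the reaction energy shifts by -5.2 kcal/mol.

Among the 85 steps counted for this class, the median shift is -6.2 kcal/mol and eight of ten fall between -7.5 kcal/mol and -5.0 kcal/mol; this step is among those counted and lies inside that span.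

As to a further step of the class, the class's rule gives its reaction energy at B3LYP-D3(BJ)/def2-SVP as the one at B3LYP/def2-SVP less 6.2 kcal/mol; the margin is 1.3 kcal/mol, as far as that span reaches from the median; it is the shift's spread that the margin measures: how near either level comes to the true value is another matter.

On this step: -53.5 kcal/mol less 6.2 kcal/mol gives -59.7 kcal/mol; the calculation at B3LYP-D3(BJ)/def2-SVP has -58.7 kcal/mol; 1.0 kcal/mol apart, inside the margin.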